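Which bonds have to be made and broken in `CC/[CH:6]=[CH:9]\[CH2:2][O:8][C:5]#[N:1]>>CC[C@H:6]([CH:9]=[CH2:2])[N:1]=[C:5]=[O:8]`? The step drawn here, read from left to right, is a [3,3]-sigmatropic rearrangement of an allylic cyanate or thiocyanate to an isocyanate or isothiocyanate. N1-C6 has to be made and O8-C2 has to be broken. The reactant is an allylic cyanate: the methylene carbon C2 carries O8, O8 is bonded to C5, and C5 is triply bonded to N1. C2 is also joined to C9, and C9 is double-bonded to C6, with C2 and the ethyl group on C6 drawn cis. C6 and C9 each carry one hydrogen. In the same step C9-C6 drops to a single bond, C2-C9 rises to a double bond, N1-C5 drops to a double bond and C5-O8 rises to a double bond. At the saddle point the reacting atoms form a ring of six atoms. The product is an isocyanate: C6 is a stereocentre carrying N1, a hydrogen, the ethyl group and a vinyl group made of C9 and C2.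

All barriers rest on electronic energies from B3LYP-D3(BJ)/def2-SVP; every structure stays as optimised in the gas phase; a solvent model changes the energy alone; the zero of every barrier is the reactant at its lowest located minimum. For this step a barrier of 13.6 kcal/mol in a conductor-like polarizable continuum model of acetonitrile stands beside one of 13.4 kcal/mol in the SMD (solvation model based on density) continuum model of acetonitrile: a change of -0.2 kcal/mol. Across the 384 steps counted in this class, the barrier shifts by a median of -0.7 kcal/mol, in eight of ten steps by -1.3 kcal/mol to -0.3 kcal/mol; this step, itself counted, lies above that span. If a further step of this class is in question, the class's rule gives that step's barrier in the SMD model of acetonitrile as the one in the conductor-like model of acetonitrile less 0.7 kcal/mol; the margin on that is 0.6 kcal/mol, the farthest that the span runs from its median; such a margin leaves each model's own error aside; more than half of the median shift is margin here (0.6 kcal/mol of 0.7 kcal/mol): the direction carries to a further step, the size much less so. With this step's own numbers the rule reads 13.6 kcal/mol less 0.7 kcal/mol, or 12.9 kcal/mol; computed in the SMD model of acetonitrile, the barrier is 13.4 kcal/mol, and that leaves 0.5 kcal/mol, inside the margin; with nothing taken off the gap would be 0.2 kcal/mol: on this step the rule does worse than leaving the barrier as it is; the margin goes by the span's longer side, so a step past the end that lies nearer the median may still be inside it.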